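The bond changes of this step centre on the metal and one ring carbon: `[Rh+2:4]<-1<-2<-3<-4(<-[cH]5[cH-]1[cH]4[cH]2[cH]53)(<-[n:6]1c([NH:5]c2cccc(O)c2)cncc1-c1cc(NC(=O)C)cc[cH:3]1)[O:2]C(=[O:7])C(C)(C)C>>[Rh+2:4]<-1<-2<-3<-45(<-[cH]6[cH-]1[cH]2[cH]3[cH]64)(<-[n:6]1c([NH:5]c2cc(O)ccc2)cncc1-c1cc(cc[c:3]51)NC(=O)C)<-[O:2]=C(C(C)(C)C)[OH:7]`. In the drawing Rh4-C3 and H3-O7 form while C3-H3 breaks. What happens here is a metalation of an aromatic carbon by rhodium, with the proton passed to a bound carboxylate. C3 belongs to the benzene ring that carries the acetamide group para to it, and H3 is the ring hydrogen on that carbon. OrbMol v2 (a neural network potential) provided the energies and geometries. The ligands on Rh4 at the start include cyclopentadienyl and pivalate. N6 of a pyrazine ring also sits on Rh4; that ring carries the benzene ring at the carbon on one side of N6 and an amino group at the carbon on the other side. The amino nitrogen bears H5 and a phenyl ring with a hydroxyl group in the meta position. In the pivalate, O2 sits on Rh4 and O7 is the terminal carbonyl oxygen, the atom that receives H3. At the end the pivalate has become pivalic acid, still attached to Rh4 through O2, and a new ring runs through Rh4, N6, the pyrazine carbon, the benzene carbon and C3.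

The drawing leaves several matters open. How far does C3 stand from Rh4 before any bond between them is drawn? At the start C3 is within reach of Rh4, a contact that is not drawn. At the transition state Rh4-C3 measures 2.16 Å; it is 2.40 Å before the step and 2.03 Å after the step. How far has the proton travelled at the saddle point? C3-H3 is 1.08 Å before the step and 1.29 Å at the saddle point. H3-O7 is 1.36 Å in the transition state and 0.98 Å after the step. The angle C3-H3-O7 measures 172° in the transition structure. What happens to the bond from Rh4 to O2 as that oxygen changes its role? Before the step Rh4-O2 is 2.04 Å, at the transition state 2.08 Å, after the step 2.14 Å. The angle O2-Rh4-C3 measures 100° at the saddle point. The angle N6-Rh4-C3 passes from 77° in the transition state to 79° after the step. Does the contact between H5 and O2 persist? H5···O2 moves from 2.0 Å through 2.1 Å in the transition structure to 2.4 Å. The complex is a cation with one charge, treated without a counterion.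

What does the passage cost? OrbMol v2 approximates ωB97M-V/def2-TZVPD, and a small network trained at that level on similar steps corrected the electronic energies. The electronic energies include no zero-point energy, and a hydrogen moves in this step. Gas-phase electronic energy is meant, counted from the starting minimum. Forward passage requires a climb of 8.8 kcal/mol to the saddle point. The barrier comes from one starting conformer. The step ends 6.9 kcal/mol below its start. The end point faces a barrier of 15.7 kcal/mol for the way back. The start is the form with one carboxylate arm free, and the cost of reaching it from the chelate is not counted.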